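The reactant `C=[C:1](C)[NH:3][C:6](O)=[CH2:7]` is a secondary amine whose nitrogen, N3, carries two alkenyl groups. On one side N3 is bonded to C1, which bears a methyl group and a double bond to a terminal methylene group. On the other side N3 is bonded to C6, which bears a hydroxyl group and a double bond to the terminal methylene carbon C7. In the product `[H]/[N:3]=[C:6](\O)[CH2:7][C:1](=C)C` the carbon C7 is bonded to C1, and N3 has only C6 and its hydrogen as neighbours. Between the two drawings, C1-C7 forms and N3-C1 breaks. N3-C6 rises to a double bond, and C6-C7 drops to a single bond. The methyl group and the methylene double bond at C1 are drawn the same on both sides. The four reacting atoms C1, N3, C6 and C7 form a ring of four atoms at the transition state.

What would one expect from the structures alone? The forecaster pictured a cyclic shift with a single transition state. The forecaster reasoned that the hydroxyl group on C6 would feed electron density into the enol part and would support the developing double bond to nitrogen, so that the barrier should be reduced. It reasoned that the methyl group would stabilise C1 as the bond to nitrogen lengthens, which should favour an early loss of N3-C1. The forecaster judged the product to lie below the reactant, so that bond formation should be little advanced at the transition state. The forecaster therefore expected a stretched N3-C1 beside a long C1-C7 contact, with the breaking bond expected to be the further advanced of the two.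

The geometry of the saddle point comes next. The calculation gives lengths of 1.83 Å for C1-C7 and 1.63 Å for N3-C1 at the transition state. On the forming bond: the forecast of 2.25 Å for C1-C7 is 0.42 Å longer than the calculated value. On the breaking bond: the forecast of 2.05 Å for N3-C1 is 0.42 Å longer than the calculated value.

Distances alone do not say how far each bond has changed, and a word on definitions is needed here: by bond order is meant the Wiberg bond order in the IAO basis, by charge the IAO charge, at B3LYP-D3(BJ)/def2-SVP on the data set's geometries. The calculation gives C1-C7 with a bond order of 0.66 at the transition state and N3-C1 with a bond order of 0.69. On how far each has come: C1-C7 has made 66% of its change in bond order, and N3-C1 has made 37% of its change in bond order. On the comparison of the two bonds: the blind forecast that N3-C1 would be further along than C1-C7 at the transition state does not hold: at the transition state, C1-C7 is further along than N3-C1. The two bonds of the ring that change only in order appear as N3-C6 with a bond order of 1.56 at the transition state and C6-C7 with a bond order of 1.10. As to the position of the saddle point, the two forming and breaking bonds have made 51% of their change in bond order on average, and this is a central transition state.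

How high does this four-membered arrangement lie? A convention applies to the energies: unless something else is named, an energy here is an electronic energy at B3LYP-D3/TZVP in the gas phase, and a barrier is counted from the reactant as the data set optimised it on its own. The energies are the RGD1 data set's own, at B3LYP-D3/TZVP; the set assigned the saddle point to this reaction with a trained classifier and reports no path followed from it at a DFT level; bond orders and charges are ours, at B3LYP-D3(BJ)/def2-SVP on the data set's geometries. For the forward direction the calculation gives a barrier in electronic energy at B3LYP-D3/TZVP in the gas phase (above the reactant as the data set optimised it on its own) that comes to 67.9 kcal/mol. On the height of the barrier: the blind forecast of 26.0 kcal/mol for the barrier in electronic energy at B3LYP-D3/TZVP in the gas phase (above the reactant as the data set optimised it on its own) lies 41.9 kcal/mol under the calculated value. For the two sides the calculation gives a reaction energy of -14.1 kcal/mol in electronic energy at B3LYP-D3/TZVP in the gas phase (between the molecules of the two sides, each as the data set optimised it on its own). The way back meets a reverse barrier of 81.9 kcal/mol in electronic energy at B3LYP-D3/TZVP in the gas phase (above the product as the data set optimised it on its own).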